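Which bonds have to be made and broken in `CO[Si:9]C.CCC[SiH:4](C)C>>CCC[Si:4](C)(C)[Si@@H:9](C)OC`? Two bonds form, Si9-Si4 and Si9-H4, and one breaks, Si4-H4. On the left, H4 is bonded to Si4, and Si9 carries only a methyl group and a methoxy group. On the right, Si9 holds both of these, the former H4 and Si4, while Si4 keeps its propyl group and its two methyl groups. The step drawn here, read from left to right, is an insertion of a silylene into the Si-H bond of a hydrosilane.

A careful reader asks what stands behind any barrier for this change: on which structures was the energy taken, and at which level? The saddle point and the minima on both sides were optimised at B3LYP-D3(BJ)/def2-SVP, and every other level here is a single point on those geometries. Three things have to be known. How high is the saddle point above the separated molecules? How far does that number depend on the level? Where does the product lie?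

What follows is electronic energy at B3LYP-D3(BJ)/def2-SVP in the gas phase, with each barrier counted from the separated molecules, wherever nothing else is named. The calculation gives a 5.6 kcal/mol barrier at B3LYP-D3(BJ)/def2-SVP in the gas phase, in electronic energy, above the separated molecules. Can one level be trusted alone? Three single points put the question to the same saddle point. The first of them comes to a 16.3 kcal/mol barrier at B3LYP/6-31G(d)//B3LYP-D3(BJ)/def2-SVP in the gas phase, in electronic energy, above the separated molecules. The second, whose name differs from the geometry's own level in the basis set alone, yields a 6.4 kcal/mol barrier at B3LYP-D3(BJ)/def2-TZVP//B3LYP-D3(BJ)/def2-SVP in the gas phase, in electronic energy, above the separated molecules. The third stands at a 6.8 kcal/mol barrier at ωB97X-D/6-311+G(d,p)//B3LYP-D3(BJ)/def2-SVP in the gas phase, in electronic energy, above the separated molecules.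

And the energy balance of the whole step, product against reactants? The geometry's own level supplies a -41.4 kcal/mol reaction energy at B3LYP-D3(BJ)/def2-SVP in the gas phase, in electronic energy, between the separate, relaxed molecules of the two sides. The first single point supplies a -31.8 kcal/mol reaction energy at B3LYP/6-31G(d)//B3LYP-D3(BJ)/def2-SVP in the gas phase, in electronic energy, between the separate, relaxed molecules of the two sides. The second has a -39.2 kcal/mol reaction energy at B3LYP-D3(BJ)/def2-TZVP//B3LYP-D3(BJ)/def2-SVP in the gas phase, in electronic energy, between the separate, relaxed molecules of the two sides. The third has a -40.7 kcal/mol reaction energy at ωB97X-D/6-311+G(d,p)//B3LYP-D3(BJ)/def2-SVP in the gas phase, in electronic energy, between the separate, relaxed molecules of the two sides.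

What separates each barrier from the one on the geometry's own level? Taking the levels in the same order, in electronic energy in the gas phase, the change from B3LYP-D3(BJ)/def2-SVP to B3LYP/6-31G(d)//B3LYP-D3(BJ)/def2-SVP raises the barrier, counted from the separated molecules, by 10.7 kcal/mol. For the second single point, in electronic energy in the gas phase, the change from B3LYP-D3(BJ)/def2-SVP to B3LYP-D3(BJ)/def2-TZVP//B3LYP-D3(BJ)/def2-SVP moves the barrier, counted from the separated molecules, by 0.8 kcal/mol: the two values count as about the same. For the third, in electronic energy in the gas phase, the change from B3LYP-D3(BJ)/def2-SVP to ωB97X-D/6-311+G(d,p)//B3LYP-D3(BJ)/def2-SVP raises the barrier, counted from the separated molecules, by 1.2 kcal/mol.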